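Notes for later. The forecaster saw the two structures, the bonds that change, the level and the medium, and it saw no number from the calculation. All its reasoning has to start from the drawing.

The step as drawn: `Fc1ccccc1/[CH:3]=[S+:5]/[O-:4].CS[CH:8]=[CH2:1]>>CS[C@H:8]1[O:4][S:5][C@@H:3](c2ccccc2F)[CH2:1]1`.

As drawn, from left to right, this step is a 1,3-dipolar cycloaddition of a sulfine (a thiocarbonyl oxide) to an alkene.

Partner A is `[O-:4]/[S+:5]=[CH:3]/c1ccccc1F`, which bears C3, O4 and S5, and partner B is `[CH2:1]=[CH:8]SC`, which bears C1 and C8.

In partner A, C3 carries the ortho-fluorophenyl ring and is double-bonded to S5. S5 carries the formal positive charge and O4 the formal negative one. In partner B, C8 carries the methylthio group and C1 is the methylene end of the double bond. The product is a five-membered ring of C8, O4, S5, C3 and C1, with the formal charges gone. C3-C1 and O4-C8 form, so two new bonds close the ring. C3-S5 drops to a single bond, and C1-C8 drops to a single bond.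

The forecaster reasoned that the methylthio group on C8 would push electron density onto C1. It reasoned that C1 should then be the nucleophilic end of the alkene and that C8 should be the end able to carry positive charge. The forecaster thought that C3 would be the electrophilic end of the dipole and that O4 would carry the negative charge. That polarity should pair C1 with C3 and O4 with C8. The forecaster concluded that C3-C1 would be well advanced at the transition state while O4-C8 would still be long. The forecaster judged that one long bond and one moderately short bond would put the transition state early. Complementary polarity in the two partners should also keep the barrier below that of an unactivated alkene. It guessed a value for that barrier and one length for each forming bond.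

Now the calculation. The saddle point is the endo one, with the methylthio group as the reference group. It has a single imaginary frequency of 447i cm-1, and along the path the bonds change in one stage.

How long are the forming bonds there? The optimised structure has C3-C1 measuring 2.01 Å at the transition state. The forecast of 2.15 Å for C3-C1 was 0.14 Å too long, which counts as a hit. At the oxygen end of the dipole the structure has O4-C8 measuring 2.49 Å. The forecast of 2.50 Å for O4-C8 was 0.01 Å too long, which counts as a hit. For scale, the closed ring has C3-C1 measuring 1.56 Å at the product end of the path and O4-C8 measuring 1.41 Å.

Energies next, with one note on them: the level is B3LYP-D3(BJ)/def2-TZVP//B3LYP-D3(BJ)/def2-SVP in the gas phase and the energies are given in electronic energy, unless something else is named; a barrier is counted from the separated molecules. For this step the calculation comes to a 7.5 kcal/mol barrier in electronic energy above the separated molecules at B3LYP-D3(BJ)/def2-TZVP//B3LYP-D3(BJ)/def2-SVP in the gas phase. The blind forecast of 12.0 kcal/mol for the barrier in electronic energy above the separated molecules at B3LYP-D3(BJ)/def2-TZVP//B3LYP-D3(BJ)/def2-SVP in the gas phase was 4.5 kcal/mol too high.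

What goes into that climb? On the distortion side, the electronic distortion energy of partner B at B3LYP-D3(BJ)/def2-SVP in the gas phase, 9.8 kcal/mol, is smaller than that of partner A, 16.6 kcal/mol. Against that stands an electronic interaction energy of -27.0 kcal/mol between the two distorted partners at the transition state at B3LYP-D3(BJ)/def2-SVP in the gas phase. Over the whole step the computed figure is a -25.8 kcal/mol reaction energy in electronic energy between the separate, relaxed molecules of the two sides at B3LYP-D3(BJ)/def2-TZVP//B3LYP-D3(BJ)/def2-SVP in the gas phase.

Final question: how far have the bonds come at the saddle point? One note on the terms: bond orders are Wiberg bond orders in the IAO basis and charges are IAO charges, at B3LYP-D3(BJ)/def2-SVP. For the new bonds, the bond order of O4-C8 at the transition state, 0.21, is smaller than that of C3-C1, 0.52. C3-C1 has made 51% of its change in bond order at the transition state, and O4-C8 has made 21% of its change in bond order. The two forming bonds have made 36% of their change in bond order on average, and the structure has a synchronicity of 0.57 at the transition state. The bonds of the old skeleton stand at a bond order of 1.18 for C3-S5 at the transition state, a bond order of 1.42 for C1-C8 and a bond order of 1.14 for O4-S5. The motion over the saddle point tells the same thing from another side: C3-C1 makes up 92% of the stretching of the two forming bonds in the imaginary mode, and O4-C8 makes up 8% of the stretching of the two forming bonds in the imaginary mode. Along the path C3-C1 changes before O4-C8. Charge has moved across as well: partner A has taken up 0.22 e of charge at the transition state, and partner B has given up 0.22 e of charge at the transition state. As to where the saddle point stands on the path, the blind forecast that the transition state would be early holds: this is an early transition state. On the same geometries the more reliable ωB97M-V/def2-TZVP gives this step a reaction energy of -36.4 kcal/mol.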